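`[H]/N=[C:6](\[NH-:7])[N@H+:8](C)[C:1](=C)C`

N7-C1 to be made and N8-C1 to be broken: what are the structures in `[H]/N=[C:6](\[NH-:7])[N@H+:8](C)[C:1](=C)C>>[H]/N=[C:6](\[NH:7][C:1](=C)C)[NH:8]C`, and what changes at the labelled atoms? The bonds that change in this step: a carbon-nitrogen bond forms and a carbon-nitrogen bond breaks; the members of its class, steps that start from one molecule, drawn from two public data sets and recomputed here, share this pattern. Of a structure only the changing bonds, and which of them have an atom in common, decide on membership; 9 non-hydrogen atoms is the largest member's size. The reactant is a single species with two formal charges of opposite sign, neutral overall. C6 carries three nitrogens: N7, N8 and an imine nitrogen that bears one hydrogen and is double-bonded to C6. N7 bears one hydrogen and the negative charge. N8 bears the positive charge and has four bonds, to C6, to one hydrogen, to a methyl group and to C1. C1 is an alkene carbon: it is double-bonded to a methylene end, carries a methyl group, and has N8 as its third neighbour. N7 and N8 stand on the same carbon, C6, with one atom between them. In the step, C1 exchanges its nitrogen partner: N8-C1, the bond at the positively charged nitrogen, breaks, and N7-C1, a new bond at the negatively charged nitrogen, forms. At the saddle point the reacting atoms C1, N7, C6 and N8 form a ring of four atoms. The product carries no formal charges. What is new in it is the bond N7-C1: N7 now bears C6, C1 and one hydrogen, and N8 now bears C6, a methyl group and one hydrogen. The two barriers are taken from the minimum at the reactant end of the path; one level serves throughout, B3LYP-D3(BJ)/def2-SVP, for geometries and harmonic frequencies too; free energies are for an ideal gas at 1 atm, 298.15 K; in this class one molecule passes through the saddle point. From electronic to Gibbs free energy a barrier adds three changes: zero-point energy, thermal enthalpy, and entropy times minus the temperature. This step's barrier is 32.2 kcal/mol in electronic energy and 30.4 kcal/mol in free energy: a correction of -1.8 kcal/mol. Over 49 counted steps of the class: a median correction of -1.8 kcal/mol, -3.2 kcal/mol to -1.0 kcal/mol for four in five; this step's correction lies inside that range. The rule to carry over: electronic barrier less 1.8 kcal/mol gives the barrier in free energy, within 1.4 kcal/mol for at least four in five counted steps. On this step the rule predicts 30.4 kcal/mol, the calculation finds 30.4 kcal/mol, 0.0 kcal/mol away, inside the margin.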